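`C[C:6]#[N+:7][S-:1].C[C:3](C)=[CH:4]C=O>>C[C:6]1=[N:7][S:1][C@H:4](C=O)[C:3]1(C)C`

`C[C:6]#[N+:7][S-:1].COC[CH:4]=[C:3](C)C>>COC[C@@H:4]1[S:1][N:7]=[C:6](C)[C:3]1(C)C`

The pair shown is made of two reactions of a single class: from left to right as drawn, a 1,3-dipolar cycloaddition of a nitrile sulfide to an alkene each time.

Same in both: the left-hand side holds the nitrile sulfide, with a methyl group on C6, C6 triple-bonded to N7, and N7 bonded to S1, a formal plus on N7 and a formal minus on S1. Beside it stands an alkene with C3 double-bonded to C4; C3 carries two methyl groups, C4 one hydrogen and the varied group. The right-hand side is one molecule, a five-membered ring running C6, N7, S1, C4, C3 and back to C6. Two bonds form, C6-C3 and S1-C4, and the left-hand side has neither. C3-C4 drops to a single bond. C6-N7 is drawn triple on the left and double on the right. The formal charges on N7 and S1 are gone. No pair of atoms bonded on the left is unbonded on the right.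

The one changed group is the one on C4. In the formyl member it is a formyl group, its carbon bonded straight to C4. In the methoxymethyl member it is a methoxymethyl group, bonded to C4 through its methylene carbon, with the oxygen on that carbon. On both sides of each reaction the group stands on C4, an atom whose bonds change: on the left an alkene carbon, on the right the ring carbon bonded to S1 and C3.

Reactants and products keep their gas-phase structures, and the solvent model is applied to these in a single-point calculation; only the medium changes; the reaction energies stay electronic and at B3LYP-D3(BJ)/def2-SVP; two reaction energies within 1.0 kcal/mol of each other are too close to call; otherwise the more negative one is named as the lower; for both members the reaction energy is taken between the separate, relaxed molecules of the two sides, right-hand side less left-hand side.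

In the gas phase the reaction energy of the formyl member is -36.3 kcal/mol and that of the methoxymethyl member -43.0 kcal/mol: the methoxymethyl member is lower in reaction energy by 6.7 kcal/mol.

The formyl member has a reaction energy of -34.5 kcal/mol in a conductor-like polarizable continuum model of toluene, the methoxymethyl member one of -41.0 kcal/mol; the two differ by 6.5 kcal/mol, with the methoxymethyl member the lower.

The difference, the methoxymethyl member's reaction energy less the formyl member's, is what a formal exchange would cost or give: the methoxymethyl member's reaction forwards together with the formyl member's backwards.

The step from the gas phase to the conductor-like model of toluene changes the reaction energy of the formyl member by +1.8 kcal/mol and that of the methoxymethyl member by +2.0 kcal/mol; the difference between the two changes by 0.2 kcal/mol, from -6.7 kcal/mol to -6.5 kcal/mol.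

Within the class (1,131 counted pairs from 621 reactions), a pair's difference changes by a median of 0.4 kcal/mol, against 1.4 kcal/mol for a reaction energy alone, both as sizes; in eight pairs out of ten the change is 0.8 kcal/mol or less; a lower member can be named in the gas phase in 879 pairs: in the conductor-like model of toluene the same member is lower in 854, the other in 1, and the call is too close in 24; this pair is part of that count.

If a further pair from the class is to be judged, take the difference as it stands in the gas phase and use that value in the conductor-like model of toluene: eight pairs out of ten stay within 0.8 kcal/mol; the ranking is kept in 854 of 879 ranked pairs; for a single reaction energy the median shift is 1.4 kcal/mol, two times the difference's 0.4 kcal/mol or more; the accuracy of the continuum model is not what these counts test.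

For this pair the rule is off by 0.2 kcal/mol, a miss within the 0.8 kcal/mol that covers eight pairs in ten; the methoxymethyl member stays the lower member, in the gas phase and in the conductor-like model of toluene.

How often such an estimate holds was counted on some computed cases of the class; for further cases it may hold less often.

B3LYP-D3(BJ)/def2-SVP puts the gas-phase reaction energies too high: on the same geometries ωB97M-V/def2-TZVP gives -46.4 kcal/mol for the formyl member and -50.5 kcal/mol for the methoxymethyl member.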